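`O=C1CC[N+:8](=[CH2:9])[N-:7]1.Fc1c(F)c(F)c([C:3]#[CH:1])c(F)c1F>>O=C1CC[N:8]2[CH2:9][C:3](c3c(F)c(F)c(F)c(F)c3F)=[CH:1][N:7]12`

`O=C1CC[N+:8](=[CH2:9])[N-:7]1.Fc1cccc([C:3]#[CH:1])c1>>O=C1CC[N:8]2[CH2:9][C:3](c3cccc(F)c3)=[CH:1][N:7]12`

One class holds both reactions shown: taken from left to right as drawn, either one is a 1,3-dipolar cycloaddition of an azomethine imine to an alkyne.

Both the pentafluorophenyl member and the 3-fluorophenyl member have the same molecule as one partner on the left-hand side: a five-membered ring of N7, N8, a carbonyl carbon and two methylene carbons. N7 is bonded to the carbonyl carbon and bears the formal negative charge. N8 bears the formal positive charge and holds C9, a methylene end outside the ring, through a double bond. The other partner in each member is a terminal alkyne, with hydrogen on C1, an aryl ring on C3 and a triple bond between these two carbons.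

The right-hand side of each member is a single molecule with two new bonds: C9-C3 forms and N7-C1 forms. They close a second five-membered ring of N7, N8, C9, C3 and C1, which shares N7 and N8 with the ring of the left-hand side. C9-N8 drops to a single bond, and C3-C1 drops to a double bond. No pair of bonded atoms loses its bond, and the two formal charges are gone.

The one group changed is the aryl ring. In the pentafluorophenyl member, fluorine occupies all five free ring positions; in the 3-fluorophenyl member, one fluorine stands meta to the ring carbon attached to C3, with hydrogen on the other four. On both sides this group stands directly on C3, an atom whose bonds change, and its fluorine atoms lie further off.

What is compared throughout is the electronic reaction energy at B3LYP-D3(BJ)/def2-SVP; one definition serves both members: right-hand side less left-hand side, taken between the separate, relaxed molecules of the two sides; structures are not part of the comparison: reactants and products are the gas-phase ones in both media; which member has the lower, that is the more negative, reaction energy is said only for differences above 1.0 kcal/mol.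

In the gas phase, -64.4 kcal/mol is computed as the reaction energy of the pentafluorophenyl member, -62.7 kcal/mol as that of the 3-fluorophenyl member; the pentafluorophenyl member's reaction energy is the lower of the two, by 1.7 kcal/mol.

The pentafluorophenyl member has a reaction energy of -55.5 kcal/mol in a conductor-like polarizable continuum model of acetonitrile, the 3-fluorophenyl member one of -54.8 kcal/mol; neither is named as the lower, since 0.7 kcal/mol is too close to call.

On paper, the 3-fluorophenyl member's reaction forwards and the pentafluorophenyl member's backwards add up to an exchange, whose energy is the 3-fluorophenyl member's reaction energy less the pentafluorophenyl member's.

From the gas phase to the conductor-like model of acetonitrile, +8.9 kcal/mol is the shift of the pentafluorophenyl member's reaction energy and +7.9 kcal/mol that of the 3-fluorophenyl member's; the difference between the two changes by 1.0 kcal/mol, from +1.7 kcal/mol to +0.7 kcal/mol.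

In this class, where 263 pairs of 257 reactions are counted, the median shift of a reaction energy is 5.7 kcal/mol in size, the median change of a difference 0.6 kcal/mol; eight in ten differences change by 1.3 kcal/mol or less; for the 197 pairs that can be ranked in the gas phase, the ranking in the conductor-like model of acetonitrile is the same in 179, reversed in none and too close to call in 18; this pair is one of the pairs counted for the class.

On a further pair from this class, estimate the difference in the conductor-like model of acetonitrile by the one in the gas phase; eight times out of ten the two lie within 1.3 kcal/mol; the lower member stays the lower in 179 of 197 pairs that can be ranked; one reaction energy alone shifts by 5.7 kcal/mol in the median, at least double the 0.6 kcal/mol of a difference; whether the continuum model is right in itself, these counts do not say.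

This pair: a change of 1.0 kcal/mol in the difference, within the 1.3 kcal/mol that covers eight pairs in ten; and a ranking is possible in the gas phase (the pentafluorophenyl member lower) but not in the conductor-like model of acetonitrile.

How often such an estimate holds was counted on some computed cases of the class; for further cases it may hold less often.

With the geometries unchanged, a better level, ωB97M-V/def2-TZVP, gives gas-phase reaction energies of -60.8 kcal/mol for the pentafluorophenyl member and -59.7 kcal/mol for the 3-fluorophenyl member.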